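`C[C@H:9]1[CH:3]=[C:6](c2ccc(Br)cc2)[CH2:7][C:5]1=[O:8]`

One position changes in this series: the group on C6. Seven groups are tried there: 4-bromophenyl, trifluoromethyl, 4-methoxyphenyl, bromo, methyl, 4-nitrophenyl and chloro. Before any group can be weighed, a careful reader has to know what the reaction is, and that can be read from one member. Take `C[C@H:9]1[CH:3]=[C:6](c2ccc(Br)cc2)[CH2:7][C:5]1=[O:8]`, a five-membered ring of C9, C3, C6, C7 and C5. It has a carbonyl at C5, a methyl group on C9 and a double bond between C3 and C6. The full change is `C[C@H:9]1[CH:3]=[C:6](c2ccc(Br)cc2)[CH2:7][C:5]1=[O:8]>>C/[CH:9]=[CH:3]\[C:6](c1ccc(Br)cc1)=[CH2:7].[C-:5]#[O+:8]`.

Which bonds are involved? C9-C5 breaks and C7-C5 breaks, and C5 leaves with O8 as carbon monoxide. C9-C3 rises to a double bond, C6-C7 rises to a double bond, C5-O8 rises to a triple bond, and C3-C6 drops to a single bond. What stays behind is the open-chain diene `[CH2:7]=[C:6](/[CH:3]=[CH:9]\C)c1ccc(Br)cc1`. All seven members share this ring, the carbonyl at C5 and the methyl group on C9, and all seven lose carbon monoxide in the same way.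

What, then, differs, and where does it sit? Only the group on C6 differs. C6 holds neither of the bonds that break, yet it is bonded directly to C7, which loses its bond to C5. From C6 to C9 the path runs through C3, and the ring is therefore unsymmetrical as drawn.

The atom that C6 holds sorts the members into three sets. In `C[C@H]1C=C(c2ccc(Br)cc2)CC1=O`, `COc1ccc(C2=C[C@@H](C)C(=O)C2)cc1` and `C[C@@H]1C=C(c2ccc([N+](=O)[O-])cc2)CC1=O` that atom is a carbon of a benzene ring, with the bromine, the methoxy group or the nitro group on the ring carbon opposite. In `CC1=C[C@H](C)C(=O)C1` and `C[C@@H]1C=C(C(F)(F)F)CC1=O` it is a saturated carbon that carries three hydrogens or three fluorines. In `C[C@@H]1C=C(Br)CC1=O` and `C[C@@H]1C=C(Cl)CC1=O` it is the halogen atom itself.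

How high is the climb out of the ring for each group? Terms have to be fixed before any number means anything: unless something else is named, an energy here is an electronic energy at ωB97M-V/def2-TZVP on geometries from B3LYP-D3(BJ)/def2-SVP in the gas phase, and a barrier is counted from the reactant at its lowest located minimum. One pair sets a phenyl group beside a group on a saturated carbon: the barrier in electronic energy above the reactant at its lowest located minimum at ωB97M-V/def2-TZVP//B3LYP-D3(BJ)/def2-SVP in the gas phase for the 4-bromophenyl member, 60.2 kcal/mol, and that for the trifluoromethyl member, 59.4 kcal/mol, are about the same. A second pair sets a halogen beside a saturated carbon: the barrier in electronic energy above the reactant at its lowest located minimum at ωB97M-V/def2-TZVP//B3LYP-D3(BJ)/def2-SVP in the gas phase for the bromo member, 59.2 kcal/mol, is lower than that for the methyl member, 60.6 kcal/mol. A third pair crosses from a phenyl group to a halogen: the barrier in electronic energy above the reactant at its lowest located minimum at ωB97M-V/def2-TZVP//B3LYP-D3(BJ)/def2-SVP in the gas phase for the 4-nitrophenyl member, 60.1 kcal/mol, and that for the chloro member, 59.2 kcal/mol, are about the same. That leaves one member, with a barrier of 60.7 kcal/mol in electronic energy above the reactant at its lowest located minimum at ωB97M-V/def2-TZVP//B3LYP-D3(BJ)/def2-SVP in the gas phase for the 4-methoxyphenyl member.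

How wide is the whole spread? The seven members span a range of 1.5 kcal/mol between the lowest and the highest value of the barrier in electronic energy above the reactant at its lowest located minimum at ωB97M-V/def2-TZVP//B3LYP-D3(BJ)/def2-SVP in the gas phase in the series. Put to the method that supplied the geometries, the same question brings a range of 2.1 kcal/mol between the lowest and the highest value of the barrier in electronic energy above the reactant at its lowest located minimum at B3LYP-D3(BJ)/def2-SVP in the gas phase in the series.

What else changes from member to member? The reaction energy is the obvious thing to check, one set at a time. Among the phenyl groups, the calculation reports a reaction energy of 27.7 kcal/mol in electronic energy between the separate, relaxed molecules of the two sides at ωB97M-V/def2-TZVP//B3LYP-D3(BJ)/def2-SVP in the gas phase for the 4-methoxyphenyl member. Beside it stands a reaction energy of 27.1 kcal/mol in electronic energy between the separate, relaxed molecules of the two sides at ωB97M-V/def2-TZVP//B3LYP-D3(BJ)/def2-SVP in the gas phase for the 4-bromophenyl member. Then comes a reaction energy of 26.7 kcal/mol in electronic energy between the separate, relaxed molecules of the two sides at ωB97M-V/def2-TZVP//B3LYP-D3(BJ)/def2-SVP in the gas phase for the 4-nitrophenyl member. The saturated carbons bring a reaction energy of 28.1 kcal/mol in electronic energy between the separate, relaxed molecules of the two sides at ωB97M-V/def2-TZVP//B3LYP-D3(BJ)/def2-SVP in the gas phase for the methyl member. Next to that stands a reaction energy of 26.4 kcal/mol in electronic energy between the separate, relaxed molecules of the two sides at ωB97M-V/def2-TZVP//B3LYP-D3(BJ)/def2-SVP in the gas phase for the trifluoromethyl member. The halogens bring a reaction energy of 27.2 kcal/mol in electronic energy between the separate, relaxed molecules of the two sides at ωB97M-V/def2-TZVP//B3LYP-D3(BJ)/def2-SVP in the gas phase for the chloro member. The set closes with a reaction energy of 25.5 kcal/mol in electronic energy between the separate, relaxed molecules of the two sides at ωB97M-V/def2-TZVP//B3LYP-D3(BJ)/def2-SVP in the gas phase for the bromo member.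

Energies say nothing yet about the saddle point itself. C5 has two bonds to lose: which of them has come further when the top is reached? One convention is needed here: bond orders are Wiberg bond orders in the IAO basis and charges are IAO charges, at B3LYP-D3(BJ)/def2-SVP. Among the phenyl groups, at the transition state of the 4-bromophenyl member, C7-C5 and C9-C5 are about equally far along; C9-C5 and C7-C5 are about equally far along at the transition state of the 4-methoxyphenyl member; at the transition state of the 4-nitrophenyl member, C9-C5 and C7-C5 are about equally far along. The calculation treats three further groups in these words: at the transition state of the trifluoromethyl member, C7-C5 and C9-C5 are about equally far along; at the transition state of the chloro member, C7-C5 and C9-C5 are about equally far along; at the transition state of the bromo member, C7-C5 and C9-C5 are about equally far along. For the methyl member there are two percentages to set down: C9-C5 stands at 59% of its change in bond order at the transition state of the methyl member, and C7-C5 stands at 62% of its change in bond order.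

Where on the path does the saddle point stand for each group? For the halogens and one phenyl group, the transition state of the 4-bromophenyl member is central, the transition state of the chloro member is central, and the transition state of the bromo member is central. Two of the remaining members come next: the transition state of the trifluoromethyl member is late, and the transition state of the 4-methoxyphenyl member is late. The other two complete the count: the transition state of the 4-nitrophenyl member is late, and the transition state of the methyl member is late.

A percentage is one measure, and a distance is another. What is the actual separation of C9 and C5 at the top? The optimised structures of the phenyl members have a C9-C5 distance of 2.13 Å at the transition state of the 4-bromophenyl member, a C9-C5 distance of 2.14 Å at the transition state of the 4-methoxyphenyl member and a C9-C5 distance of 2.15 Å at the transition state of the 4-nitrophenyl member. The two groups on a saturated carbon show a C9-C5 distance of 2.11 Å at the transition state of the methyl member and a C9-C5 distance of 2.14 Å at the transition state of the trifluoromethyl member. The two halogens show a C9-C5 distance of 2.11 Å at the transition state of the bromo member and a C9-C5 distance of 2.10 Å at the transition state of the chloro member.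

And what of the charge on C7, the ring atom bonded directly to C6? The phenyl members carry -0.28 e on C7 at the transition state of the 4-methoxyphenyl member, -0.28 e on C7 at the transition state of the 4-bromophenyl member and -0.28 e on C7 at the transition state of the 4-nitrophenyl member. The two groups on a saturated carbon bring -0.29 e on C7 at the transition state of the methyl member and -0.27 e on C7 at the transition state of the trifluoromethyl member. The two halogens bring -0.29 e on C7 at the transition state of the bromo member and -0.30 e on C7 at the transition state of the chloro member.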